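The whole step as drawn is `[N-:1]=[N+:8]=[O:4].COC(=O)OC[C:7]#[CH:2]>>COC(=O)OC[c:7]1[n:1][n:8][o:4][cH:2]1`.

Take the groups on the reacting atoms. In `[N-:1]=[N+:8]=[O:4]` three atoms stand in a row: N8 in the middle bears a positive formal charge, N1 at one end bears a negative formal charge, and O4 at the other end bears no formal charge. N8 is joined to each of its two neighbours by a double bond. In `COC(=O)OC[C:7]#[CH:2]` the triple bond runs between C7 and C2. C2 is a terminal carbon carrying one hydrogen. C7 carries a methylene group, and this methylene group leads through an oxygen into a carbonate group with a methoxy end. That chain stands unchanged on the right side, in `COC(=O)OC[c:7]1[n:1][n:8][o:4][cH:2]1`, where C7, N1, N8, O4 and C2 make up a ring of five atoms. In this ring N8 lies between N1 and O4, and C2 is joined to C7 and to O4. Two bonds form, N1-C7 and O4-C2: the end nitrogen goes to the carbon bearing the methylene group, and the oxygen goes to the terminal carbon that keeps its hydrogen. As drawn, from left to right, this step is a 1,3-dipolar cycloaddition of nitrous oxide to an alkyne.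

Now the path, from the reactant end. The setting, unless another is named: electronic energy, B3LYP-D3(BJ)/def2-SVP, the gas phase, with a barrier measured from the complex of the two partners. The charges are IAO charges and the bond orders are of Wiberg's kind, in the IAO basis. How far apart are N1 and C7, and O4 and C2, near the start of the stretch in which the bonds change? 1% into the stretch of the path in which the bonds change, the electronic energy at B3LYP-D3(BJ)/def2-SVP in the gas phase stands at 16.9 kcal/mol above the complex of the two partners; O4-C2 is 2.41 Å long (bond order 0.06), N1-C7 is 2.42 Å long (0.06).

At the transition state the reacting atoms form a ring of five atoms. Where on the stretch does this transition state lie? 34% of the stretch of the path in which the bonds change lies before the transition state.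

How high does the transition state stand? The saddle point carries a barrier that comes to 27.5 kcal/mol above the complex of the two partners, in electronic energy at B3LYP-D3(BJ)/def2-SVP in the gas phase. The same structure also carries a barrier that comes to 31.3 kcal/mol above the complex of the two partners, in electronic energy at ωB97M-V/def2-TZVP//B3LYP-D3(BJ)/def2-SVP in the gas phase.

How far have the two forming bonds got there, judged by bond order? The two forming bonds have made 27% of their change in bond order at the transition state, on average: by that measure (under 40% early, over 60% late) it is early; where it lies on the way, in per cent of the stretch, is another measure.

The path runs in one stage. What do N1-C7 and O4-C2 look like toward the close of the stretch? 96% into the stretch of the path in which the bonds change, the electronic energy at B3LYP-D3(BJ)/def2-SVP in the gas phase stands at 29.5 kcal/mol below the complex of the two partners; O4-C2 is 1.43 Å long (bond order 1.08), N1-C7 is 1.43 Å long (1.16). The path goes on beyond the point at 96% of that stretch: the energy there is still 10.6 kcal/mol above the minimum at the product end of the path. The calculation gives a -40.1 kcal/mol reaction energy between the minima at the two ends of the path, in electronic energy at B3LYP-D3(BJ)/def2-SVP in the gas phase.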